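Which bonds form and which break? `[H]/[N:8]=[C:1](N)\[C:2](C)=[N:7]\O>>C[C:2]12[NH:8][C:1]1(N)[N:7]2O` is the first reaction. I take the named atoms one by one. C1-N7 forms. C2-N8 forms. Those are the two new bonds, and nothing breaks outright. C1-N8 drops to a single bond. C2-N7 drops to a single bond. Now the molecule itself. C1 carries an amino group and is doubly bonded to N8, which holds one hydrogen. C2 carries a methyl group and is doubly bonded to N7, which holds a hydroxyl group. C1 and C2 are neighbours, joined by a single bond on both sides of the arrow. I see two carbon-nitrogen double bonds side by side, tied by that carbon-carbon link. Each nitrogen goes to the carbon of the other double bond. N7 goes to C1. N8 goes to C2. At the saddle point the reacting atoms form a ring of four atoms: C1, N7, C2, N8. What is there at the end? The product is bicyclic. It holds two rings of three atoms, fused along the old carbon-carbon link. Both double bonds are gone. Every bond in the two rings is drawn single. The amino group, the methyl group and the hydroxyl group ride along untouched. The hydrogen on N8 stays on N8. No hydrogen changes its place.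

`[H]/[N:11]=[CH:6]/OCCO>>OCC[O+]=[C-:6][NH2:11]` is the second reaction. N11-H6 forms. C6-H6 breaks. One bond made, one bond lost, and both end at H6. C6-N11 drops to a single bond. The molecule is an open chain. C6 holds H6, a double bond to N11 and a single bond to an oxygen. N11 holds one hydrogen of its own. The oxygen leads into two methylene groups, and a hydroxyl group ends the chain. H6 steps from C6 to its neighbour N11. At the saddle point the reacting atoms form a ring of three atoms: C6, H6, N11. What is there at the end? N11 is now an amino group with two hydrogens. C6 has no hydrogen left. As drawn, C6 bears a negative formal charge and a double bond to the oxygen, and the oxygen bears a positive formal charge. The two methylene groups and the hydroxyl group are untouched. The product is still an open chain.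

Where are the two alike? Each starts from one molecule with a carbon-nitrogen double bond whose nitrogen holds a hydrogen. Each turns a double bond of that kind into a single bond. Each has a hydroxyl group that takes no part. Each gives one product molecule. Where do they part? The first reaction makes two bonds among carbon and nitrogen atoms and builds two rings. The second reaction moves one hydrogen and builds none. The first reaction uses up two double bonds, the second reaction one. The first product is drawn free of formal charges, the second product with a pair of them. The first molecule has three nitrogen atoms and one oxygen; the second has one nitrogen and two oxygens. I sort the two by what moves and by how many molecules take part: one or more of the bonds that form or break in the second reaction end at a hydrogen atom, in the first reaction none does; both start from one molecule and end as one.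

Each barrier is counted from the minimum at the reactant end of the path; all stand at ωB97M-V/def2-TZVP on geometries from B3LYP-D3(BJ)/def2-SVP in the gas phase. Zero-point and thermal terms come from a frequency calculation at B3LYP-D3(BJ)/def2-SVP, at 298.15 K. The first reaction's barrier in kcal/mol: electronic energy 81.5; with zero-point energy 79.2; enthalpy 79.1; free energy (harmonic, 1 atm) 79.7; free energy (low modes after Grimme, 1 M) 79.3. For the second reaction, in kcal/mol: 82.3 in electronic energy, 78.6 with zero-point energy, 78.7 as an enthalpy, 78.6 as a free energy (harmonic, 1 atm), 78.6 as a free energy (low modes after Grimme, 1 M). Moving the standard state from 1 atm to 1 M leaves both free-energy barriers as they are: in each reaction one species goes in and one saddle point comes out. The low modes' treatment after Grimme moves the first reaction's barrier by -0.4 and the second's by 0.0 kcal/mol in the last step, apart from the standard state.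

Ring closure on one side, hydrogen shift on the other, and the computed values show that the two barriers lie within 1.0 kcal/mol of each other at both ends of the series, in electronic energy and in free energy (low modes after Grimme, 1 M). The closure through a ring of four has a family of its own: among the 2,894 reactions from one molecule with no hydrogen among the atoms whose bonds form or break, whose changing bonds close a ring of four, the zero-point step has a median of -1.9 and its first and last tenth at -3.3 and -0.8 kcal/mol: the first reaction's, -2.3 kcal/mol, lies between these two tenths. H6 going from C6 to N11 puts the other reaction in a family too: the second reaction's zero-point step, -3.7 kcal/mol, lies between the first and the last tenth of the 624 reactions from one molecule, where a hydrogen goes from carbon to nitrogen: median -3.9, first and last tenth -4.9 and -3.1 kcal/mol. Now I set the two-bond closure beside the hydrogen shift, and the calculation finds that adding zero-point energy moves the second reaction's barrier by -3.7 and the first reaction's by -2.3 kcal/mol: the second reaction's step is the lower by 1.4 kcal/mol. Counting bonds to hydrogen off the drawings I get seven in each reactant, and the first reaction has seven modes above 2,500 cm-1 in the reactant and seven at the saddle point; the second has seven and six; in both the first count equals the number of bonds to hydrogen atoms. C6-H6 is the bond that breaks in the hydrogen shift; in the calculation, of the two zero-point steps the modes above 2,500 cm-1 give -0.3 in the first reaction and -4.4 kcal/mol in the second, 4.1 kcal/mol apart, the lower in the second reaction; all other modes together give -2.0 in the first and +0.7 kcal/mol in the second. With a hydrogen on the move in one of my two reactions and ring closure in the other, the zero-point step is the lower where a hydrogen is among the atoms whose bonds form or break, as in 79 of 100 pairs of this kind. In the second reaction the bond to hydrogen that is being broken has lost its stiff stretch at the saddle point: that motion has become the way over the barrier; half a quantum of a stretch near 3,000 cm-1, some 4 kcal/mol, is no longer there to be paid.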